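Class, look at the step on the board: `CO[c:4]1c(=O)o[cH:2][cH:6][cH:9]1.C[C:7]#[CH:5]>>CO[C@:4]12C(=O)O[C@H:2]([CH:6]=[CH:9]1)[CH:5]=[C:7]2C`. What do you notice at first glance? The forecaster reasoned that an alkyne with only a methyl group should exert no strong electronic pull.

As drawn, from left to right, this step is a Diels-Alder reaction of a 2-pyrone with an alkyne. Partner A is `CO[c:4]1[cH:9][cH:6][cH:2]oc1=O`, which bears C2, C4, C6 and C9, and partner B is `[CH:5]#[C:7]C`, which bears C5 and C7. Partner A has a six-membered ring with one ring oxygen. C2 bears a hydrogen and is bonded to that oxygen. C4 bears the methoxy group and is bonded to the carbonyl carbon. In partner B, C5 bears the hydrogen and C7 bears the methyl group. Two bonds form, C2-C5 and C4-C7. Read the drawn product and you can see the rest: C9-C6 rises to a double bond, C7-C5 drops from a triple to a double bond, and C4-C9 and C6-C2 each drop to a single bond. The lactone bridge now spans C2 and C4.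

How hard should the climb be? The forecaster argued that the ring oxygen would feed electron density into C2. It thought that the alkyne would offer little polarization all the same. The forecaster concluded that the barrier should be high for that reason.

Which of the two forming bonds should be the shorter? The forecaster judged C2 and C5 to be the open and better matched pair. It expected C2-C5 to be the shorter, more advanced bond. The forecaster reasoned that the methoxy group on C4 and the methyl group on C7 would push C4-C7 out to the longer distance.

And what should the transition state look like? The forecaster pictured a ring still distant from its product geometry. The forecaster concluded that the transition state would be central, neither early nor late.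

Now open the calculation. The level is ωB97M-V/def2-TZVP//B3LYP-D3(BJ)/def2-SVP in the gas phase and the energies are given in free energy (harmonic, 1 M), unless something else is named; a barrier is counted from the complex of the two partners. The saddle point carries a single imaginary frequency of 522i cm-1. Take C4-C7 now. The optimised structure has a C4-C7 distance of 2.52 Å at the transition state. The forecast of 2.38 Å for C4-C7 came out 0.14 Å too short, which counts as a hit. Now take C2-C5. Here the geometry shows a C2-C5 distance of 2.00 Å. The forecast of 2.15 Å for C2-C5 came out 0.15 Å too long, which counts as a hit. For comparison, the product end of the path has a C4-C7 distance of 1.54 Å at the product end of the path and a C2-C5 distance of 1.52 Å.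

A word on the yardstick for what comes next: charges are IAO charges and bond orders are Wiberg bond orders in the IAO basis, at B3LYP-D3(BJ)/def2-SVP. How far have the two new bonds come? The saddle point has a bond order of 0.21 for C4-C7 at the transition state and a bond order of 0.46 for C2-C5. Inside the ring of partner A you find a bond order of 1.48 for C9-C6, a bond order of 1.35 for C4-C9 and a bond order of 1.31 for C6-C2. The alkyne of partner B stands at a bond order of 2.40 for C7-C5. C4-C7 stands at 22% of its change in bond order, and C2-C5 stands at 46% of its change in bond order. On average the two forming bonds stand at 34% of their change in bond order. The blind forecast that the transition state would be central does not hold: this is an early transition state.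

What about the sequence along the path? Along the path the bonds change in one stage. Within that stage, along the path C2-C5 changes before C4-C7. The imaginary mode tells you the same thing in its own way: C4-C7 makes up 19% of the stretching of the two forming bonds in the imaginary mode, and C2-C5 makes up 81% of the stretching of the two forming bonds in the imaginary mode.

Which frontier orbital pair is the nearer one? The gap from the HOMO of partner B to the LUMO of partner A at B3LYP-D3(BJ)/def2-SVP, 5.7 eV, is smaller than the gap from the HOMO of partner A to the LUMO of partner B at B3LYP-D3(BJ)/def2-SVP, 7.5 eV.

Now to the energies of the step. Between its two ends the path has a reaction energy in free energy (harmonic, 1 M) between the minima at the two ends of the path at ωB97M-V/def2-TZVP//B3LYP-D3(BJ)/def2-SVP in the gas phase that comes to -25.6 kcal/mol. And what does it cost to reach the saddle point? The 20.7 kcal/mol of electronic energy to distort partner A, the 12.9 kcal/mol of electronic energy to distort partner B and the electronic interaction energy of -16.1 kcal/mol between them add up to the barrier of 17.5 kcal/mol in electronic energy above the separated molecules at B3LYP-D3(BJ)/def2-SVP in the gas phase. Finally, the height you came for: the calculation arrives at a barrier of 29.9 kcal/mol in free energy (harmonic, 1 M) above the complex of the two partners at ωB97M-V/def2-TZVP//B3LYP-D3(BJ)/def2-SVP in the gas phase. The blind forecast of 31.0 kcal/mol for the barrier in free energy (harmonic, 1 M) above the complex of the two partners at ωB97M-V/def2-TZVP//B3LYP-D3(BJ)/def2-SVP in the gas phase came out 1.1 kcal/mol too high, which counts as a hit.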